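Trust nothing yet but the drawing. Begin at the reactant end of the path, where every bond stands as on the left of this equation: `C[C:7]#[C:1][CH2:6][O:8][S@@:3](=O)c1ccc(Cl)cc1>>C[C:7](=[C:1]=[CH2:6])[S:3](=O)(c1ccc(Cl)cc1)=[O:8]`. As drawn, from left to right, this step is a [2,3] rearrangement of a propargyl sulfinate to an allenyl sulfone.

Read the left side atom by atom. C7 carries the methyl group and is triply bonded to C1. C1 is joined to the methylene carbon C6, C6 to O8, and O8 to S3. S3 also carries a second oxygen, doubly bonded, and the chlorophenyl ring. On the right side S3 is bonded to C7, which keeps its methyl group, and C6 has become the methylene end of the chain C7, C1, C6.

One bond forms, C7-S3, and one breaks, C6-O8. The drawing rewrites others as well: C7-C1 is triple on the left and double on the right, C1-C6 is single on the left and double on the right, and O8-S3 is single on the left and double on the right. At the transition state the reacting atoms C7, C1, C6, O8 and S3 form a ring of five atoms. The drawing leaves open where that transition state lies, how high it stands and in what sequence the bonds change.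

For those answers there is only the calculation. Unless something else is named, an energy here is an electronic energy at B3LYP-D3(BJ)/def2-SVP in the gas phase and a barrier is counted from the minimum at the reactant end of the path. Bond orders are Wiberg bond orders in the IAO basis.

Take C7 and S3, then C6 and O8: how far apart does the calculation place each pair near the start? Once 1% of the stretch of the path in which the bonds change lies behind, the electronic energy at B3LYP-D3(BJ)/def2-SVP in the gas phase has come to 20.2 kcal/mol above the minimum at the reactant end of the path; C7-S3 measures 2.57 Å (bond order 0.05), C6-O8 measures 1.47 Å (0.90).

Where does the transition state lie? The transition state lies at 48% of the stretch of the path in which the bonds change.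

How high is it? The calculation finds a 33.3 kcal/mol barrier above the minimum at the reactant end of the path, in electronic energy at B3LYP-D3(BJ)/def2-SVP in the gas phase. Beside it stands a 28.8 kcal/mol barrier above the minimum at the reactant end of the path, in electronic energy at ωB97M-V/def2-TZVP//B3LYP-D3(BJ)/def2-SVP in the gas phase.

Which of C7-S3 and C6-O8 has come further at that saddle point? At the transition state, C7-S3 is further along than C6-O8.

Is the transition state early, central or late? Early or late is judged here by the bond orders: on average the two forming and breaking bonds have come 54% of their way at the transition state (early under 40%, late over 60%), which makes it central; the place on the way, in per cent of the stretch, is a second measure. The path has a single stage.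

Do the two bonds change together, or one after the other? Along the path C6-O8 lags behind C7-S3.

At which place does each reach the middle of its change? C7-S3 reaches half of its change at 34% of the stretch of the path in which the bonds change, while C6-O8 reaches half of its change at 56% of that stretch.

And C6-O8 near the close of the stretch: what remains of it, and what has C7-S3 reached? Once 99% of the stretch of the path in which the bonds change lies behind, the electronic energy at B3LYP-D3(BJ)/def2-SVP in the gas phase has come to 13.4 kcal/mol above the minimum at the reactant end of the path; C7-S3 measures 1.88 Å (bond order 0.68), C6-O8 measures 2.52 Å (0.04). At 99% of that stretch the path is not yet at its end: the energy there lies 14.3 kcal/mol above the minimum at the product end of the path. The calculation gives a reaction energy of -0.9 kcal/mol between the minima at the two ends of the path, in electronic energy at B3LYP-D3(BJ)/def2-SVP in the gas phase. The def2-SVP basis is too small for the bonds of oxidised sulfur. B3LYP-D3(BJ)/def2-SVP puts this step's reaction energy too high: on the same geometries ωB97M-V/def2-TZVP gives -12.7 kcal/mol.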